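A: The forecaster saw the two drawn structures, the list of changing bonds, the method and the medium. It saw no number of the calculation. Here is the step: `C=[C:7]=[C:3](N)[N:9]1O[CH:6]1C>>C=[C:7]1[C:3](N)=[N:9]O[CH:6]1C`.

B: Read the drawing to me.

A: In the reactant, N9, an oxygen and C6 make a three-membered ring, and C6 carries a methyl group. N9 is bonded to C3, which bears an amino group. C3 is doubly bonded to C7, and C7 is doubly bonded to a terminal methylene carbon. In the product the ring has five members, and the methylene group stays outside it on C7.

B: And the bonds?

A: C6-N9 breaks. C6-C7 forms. C3-C7 drops to a single bond, and C3-N9 rises to a double bond. The four reacting atoms C6, N9, C3 and C7 form a ring of four at the transition state.

B: What did the forecaster make of that?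

A: The forecaster reasoned that the ring oxygen would support positive character on C6 as the bond to nitrogen stretches. It thought that the amino group would help N9 take up the negative character left there, which is probably mistaken, as that group is a pi donor and cannot delocalise the negative charge. The forecaster expected the breaking bond to be stretched though not severed at the saddle point, and it expected the new carbon-carbon contact to be long.

B: And the position of the transition state?

A: The forecaster argued that a product lying much below the reactant would pull the transition state toward the reactant side. It reasoned that the stretch needed in the ring bond would work against that, so it guessed a central one. For the barrier, the forecaster weighed the energy stored in the small ring against the expected cost of stretching a sigma bond and bending the cumulated double bonds.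

B: Now the saddle point itself. What are the distances?

A: The calculation gives 1.96 Å for C6-N9 and 2.49 Å for C6-C7 at the transition state.

B: How far has each bond changed there?

A: A word on the measures: the bond orders are of Wiberg's kind, in the IAO basis and the charges are IAO charges, at B3LYP-D3(BJ)/def2-SVP on the data set's geometries. The calculation gives C6-N9 with a bond order of 0.49 at the transition state and C6-C7 with a bond order of 0.20. On the shares: C6-N9 has made 50% of its change in bond order, and C6-C7 has made 19% of its change in bond order. At the transition state, C6-N9 is further along than C6-C7. On the average: the two forming and breaking bonds have made 35% of their change in bond order on average at the transition state.

B: The two bonds that only change order?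

A: The calculation finds C3-C7 with a bond order of 1.57 and C3-N9 with a bond order of 1.15.

B: Is there charge on the atoms of the migrating contact?

A: The calculation puts 0.18 e on C6, -0.14 e on C7 and -0.23 e on N9.

B: Then the energies. State the convention.

A: For the energies, barriers are counted from the reactant as the data set optimised it on its own; unless something else is named they are given in electronic energy, in the gas phase, at B3LYP-D3/TZVP. The energies are the RGD1 data set's own, at B3LYP-D3/TZVP; the set assigned the saddle point to this reaction with a trained classifier and reports no path followed from it at a DFT level; bond orders and charges are ours, at B3LYP-D3(BJ)/def2-SVP on the data set's geometries. The data set lists this step in the opposite direction: the side told here as the reactant is the one that it lists as the product, and the barrier told here is counted from the data set's own energies of the saddle point and of that side.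

B: How high is the barrier?

A: The calculation gives a 47.3 kcal/mol barrier in electronic energy at B3LYP-D3/TZVP in the gas phase (above the reactant as the data set optimised it on its own).

B: And the two sides against each other?

A: The calculation gives a reaction energy in electronic energy at B3LYP-D3/TZVP in the gas phase (between the molecules of the two sides, each as the data set optimised it on its own) that comes to -50.3 kcal/mol. For the way back it gives a reverse barrier in electronic energy at B3LYP-D3/TZVP in the gas phase (above the product as the data set optimised it on its own) that comes to 97.5 kcal/mol.

B: Go through the verdicts, one item at a time. The breaking bond?

A: On C6-N9: the blind forecast of 1.95 Å for C6-N9 at the transition state was 0.01 Å too short, which counts as a hit.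

B: The forming bond?

A: On C6-C7: the forecast of 2.30 Å for C6-C7 was 0.19 Å too short.

B: The position of the transition state?

A: On that point, the blind forecast that the transition state would be central does not hold: the transition state is early.

B: And the barrier?

A: On the barrier, the blind forecast of 28.0 kcal/mol for the barrier in electronic energy at B3LYP-D3/TZVP in the gas phase (above the reactant as the data set optimised it on its own) was 19.3 kcal/mol too low.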